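In `c1coc([C:6](COC/[CH:5]=[CH:1]/[CH:7]=[CH2:9])=[CH2:3])n1>>c1coc([C@@:6]23COC[C@H:5]2[CH:1]=[CH:7][CH2:9][CH2:3]3)n1`, an oxazole ring stands on C6, attached through the ring carbon between its oxygen and its nitrogen, and an ether chain links C6 to C5.

As drawn, from left to right, this step is an intramolecular Diels-Alder reaction.

Which atoms make up the two reacting parts? In the reactant, C5 and C1 share a double bond, C1 is singly bonded to C7, and C7 and C9 share a second double bond. These four carbons form the diene, and C9 is its methylene end. C3 and C6 share the third carbon-carbon double bond outside the oxazole ring. C3 is a methylene end, while C6 carries the oxazole ring and the ether chain.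

What joins the two parts? A methylene group on C6 is bonded to the ether oxygen, and a second methylene group joins that oxygen to C5. Three atoms therefore separate C5 from C6. Besides that chain and C1, C5 bears one hydrogen.

Which bonds change? C9-C3 forms, and C5-C6 forms. C7-C1 rises to a double bond. C9-C7 drops to a single bond, C1-C5 drops to a single bond, and C3-C6 drops to a single bond.

What is new in the product? A six-membered carbocycle has closed, and a five-membered ring holds the ether oxygen, its two methylene groups, C5 and C6. The two rings share the new C5-C6 bond. C6 is now a quaternary carbon that bears the oxazole ring, and C5 keeps its hydrogen.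

Electronic energies in the gas phase, barriers from the reactant at its lowest located minimum; both levels on geometries from B3LYP-D3(BJ)/def2-SVP. This step's barrier reads 26.6 kcal/mol at M06-2X/def2-TZVP and 26.3 kcal/mol at ωB97M-V/def2-TZVP, a move by -0.3 kcal/mol. Its class, 329 steps computed alike, has a median of +0.2 kcal/mol for that change, with eight of ten from -0.2 kcal/mol to +0.7 kcal/mol: this step lies under the lower end of that span. A small median move, +0.2 kcal/mol: on a next step of this class computed alike allow for 0.5 kcal/mol around the barrier at M06-2X/def2-TZVP with the median added: so near the sum came to the barrier at ωB97M-V/def2-TZVP in eight of ten or more of these steps. For this step too the sum came within the allowance: 26.8 kcal/mol, 0.5 kcal/mol from its barrier at ωB97M-V/def2-TZVP.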